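On the left of `CC[C@@:4]1(c2cccc(Cl)c2)[CH2:1][C:9](=O)[O:8]1>>CC[C:4](c1cccc(Cl)c1)=[CH2:1].O=[C:9]=[O:8]`, C4 carries an ethyl group, a phenyl ring with a chlorine atom in the meta position, the ring oxygen O8 and the methylene carbon C1. C1 links C4 to the carbonyl carbon C9, and C9 bears the exocyclic carbonyl oxygen and is bonded to O8. The lactone ring has four members. As drawn, from left to right, this step is a loss of carbon dioxide from a beta-lactone ([2+2] cycloreversion to an alkene). Read across the arrow, C1-C9 breaks and C4-O8 breaks. C1-C4 rises to a double bond, and O8-C9 rises to a double bond. The saddle point and the minima on both sides were optimised at B3LYP-D3(BJ)/def2-SVP in the gas phase, and every other level here is a single point on those geometries. How high is the barrier at the geometry's own level? What does each single point do to that value? And what reaction energy does each level assign to the step?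

Barriers are counted from the reactant at its lowest located minimum; unless something else is named they are given in electronic energy, in the gas phase, at B3LYP-D3(BJ)/def2-SVP. Five other levels stand beside that one. Two of them share a basis set and open the series. In electronic energy in the gas phase, the change from B3LYP-D3(BJ)/def2-SVP to B3LYP/6-31G(d)//B3LYP-D3(BJ)/def2-SVP moves the barrier, counted from the reactant at its lowest located minimum, by 0.4 kcal/mol, which counts as about the same. Its partner on that basis set comes next: in electronic energy in the gas phase, the change from B3LYP-D3(BJ)/def2-SVP to B3LYP-D3(BJ)/6-31G(d)//B3LYP-D3(BJ)/def2-SVP moves the barrier, counted from the reactant at its lowest located minimum, by 1.0 kcal/mol, which counts as about the same. A change of functional on the basis set of the geometry's own level is the third case: in electronic energy in the gas phase, the change from B3LYP-D3(BJ)/def2-SVP to ωB97X-D/def2-SVP//B3LYP-D3(BJ)/def2-SVP raises the barrier, counted from the reactant at its lowest located minimum, by 8.2 kcal/mol. Keeping that functional and changing the basis set brings the fourth: in electronic energy in the gas phase, the change from B3LYP-D3(BJ)/def2-SVP to ωB97X-D/6-311+G(d,p)//B3LYP-D3(BJ)/def2-SVP raises the barrier, counted from the reactant at its lowest located minimum, by 4.0 kcal/mol. The series closes with the one remaining level: in electronic energy in the gas phase, the change from B3LYP-D3(BJ)/def2-SVP to ωB97M-V/def2-TZVP//B3LYP-D3(BJ)/def2-SVP raises the barrier, counted from the reactant at its lowest located minimum, by 5.9 kcal/mol.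

Now the barriers themselves, in the same sequence of levels. The starting value for every shift is a 33.2 kcal/mol barrier in electronic energy above the reactant at its lowest located minimum at B3LYP-D3(BJ)/def2-SVP in the gas phase. The first single point gives the step a 32.7 kcal/mol barrier in electronic energy above the reactant at its lowest located minimum at B3LYP/6-31G(d)//B3LYP-D3(BJ)/def2-SVP in the gas phase. The second assigns it a 32.2 kcal/mol barrier in electronic energy above the reactant at its lowest located minimum at B3LYP-D3(BJ)/6-31G(d)//B3LYP-D3(BJ)/def2-SVP in the gas phase. The third yields a 41.4 kcal/mol barrier in electronic energy above the reactant at its lowest located minimum at ωB97X-D/def2-SVP//B3LYP-D3(BJ)/def2-SVP in the gas phase. The fourth yields a 37.1 kcal/mol barrier in electronic energy above the reactant at its lowest located minimum at ωB97X-D/6-311+G(d,p)//B3LYP-D3(BJ)/def2-SVP in the gas phase. The fifth completes the series with a 39.1 kcal/mol barrier in electronic energy above the reactant at its lowest located minimum at ωB97M-V/def2-TZVP//B3LYP-D3(BJ)/def2-SVP in the gas phase.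

The two ends of the step remain, the lactone on one side and the alkene with carbon dioxide on the other. The geometry's own level assigns them a reaction energy in electronic energy between the separate, relaxed molecules of the two sides at B3LYP-D3(BJ)/def2-SVP in the gas phase that comes to -7.4 kcal/mol. The first single point yields a reaction energy in electronic energy between the separate, relaxed molecules of the two sides at B3LYP/6-31G(d)//B3LYP-D3(BJ)/def2-SVP in the gas phase that comes to -10.4 kcal/mol. The second yields a reaction energy in electronic energy between the separate, relaxed molecules of the two sides at B3LYP-D3(BJ)/6-31G(d)//B3LYP-D3(BJ)/def2-SVP in the gas phase that comes to -6.1 kcal/mol. The third yields a reaction energy in electronic energy between the separate, relaxed molecules of the two sides at ωB97X-D/def2-SVP//B3LYP-D3(BJ)/def2-SVP in the gas phase that comes to -3.1 kcal/mol. The fourth yields a reaction energy in electronic energy between the separate, relaxed molecules of the two sides at ωB97X-D/6-311+G(d,p)//B3LYP-D3(BJ)/def2-SVP in the gas phase that comes to -7.4 kcal/mol. The fifth yields a reaction energy in electronic energy between the separate, relaxed molecules of the two sides at ωB97M-V/def2-TZVP//B3LYP-D3(BJ)/def2-SVP in the gas phase that comes to -6.2 kcal/mol.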